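`[CH3:8][OH:1].FC[CH:3]=[O:6]>>[CH2:8]=[O:1].FC[CH2:3][OH:6]`

`[CH3:8][OH:1].Fc1cc(F)cc(C[CH:3]=[O:6])c1>>[CH2:8]=[O:1].Fc1cc(F)cc(C[CH2:3][OH:6])c1`

The two reactions shown share their class: either one, taken from left to right as drawn, is an uncatalysed transfer of two hydrogens from an alcohol to a carbonyl group.

Both the fluoro member and the 3,5-difluorophenyl member have methanol on the left-hand side, with its carbon C8, its oxygen O1 and the hydrogens H8 and H1, beside an aldehyde whose carbonyl group joins C3 and O6. Both have formaldehyde on the right-hand side, made up of C8 and O1, beside a primary alcohol whose hydroxyl group consists of O6 and H1 on C3. The right-hand side has two bonds that the left-hand side lacks, H8-C3 and H1-O6. Two bonds of the left-hand side are gone, H8-C8 and O1-H1. C8-O1 rises to a double bond, and C3-O6 drops to a single bond. The one group that is changed is the fluoro group of the fluoro member, which is a 3,5-difluorophenyl group in the 3,5-difluorophenyl member. On the left-hand side this group is bonded to the methylene carbon attached to C3 of the aldehyde, and on the right-hand side to that same carbon, attached to C3 of the alcohol. It stands on no atom whose bonds change, but on a neighbour of one: a single carbon lies between it and C3. On neither side does it share a molecule with C8 or O1.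

Which member has the lower, that is the more negative, reaction energy is said only for differences above 1.0 kcal/mol; neither the kind of energy nor the medium changes: each number is an electronic reaction energy in the gas phase; for both members the reaction energy is taken between the separate, relaxed molecules of the two sides, right-hand side less left-hand side; the same structures, those optimised at B3LYP-D3(BJ)/def2-SVP, are used at both levels.

At M06-2X/def2-TZVP the reaction energy of the fluoro member is 0.5 kcal/mol and that of the 3,5-difluorophenyl member 2.5 kcal/mol; the difference comes to 2.0 kcal/mol, and the lower value belongs to the fluoro member.

The reaction energies at ωB97M-V/def2-TZVP are 0.6 kcal/mol (the fluoro member) and 2.7 kcal/mol (the 3,5-difluorophenyl member); the difference comes to 2.1 kcal/mol, and the lower value belongs to the fluoro member.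

Subtracting the fluoro member's reaction energy from the 3,5-difluorophenyl member's gives the energy of a formal exchange: the 3,5-difluorophenyl member's reaction forwards, the fluoro member's backwards.

Between M06-2X/def2-TZVP and ωB97M-V/def2-TZVP the shifts in reaction energy are +0.1 kcal/mol for the fluoro member, +0.2 kcal/mol for the 3,5-difluorophenyl member; the difference was +2.0 kcal/mol and becomes +2.1 kcal/mol: a change of 0.1 kcal/mol.

Within the class (249 counted pairs from 225 reactions), 0.2 kcal/mol is the median size of a difference's change, 0.2 kcal/mol that of a reaction energy's shift; in eight pairs out of ten the change is 0.4 kcal/mol or less; 154 pairs can be ranked at M06-2X/def2-TZVP, and at ωB97M-V/def2-TZVP the ranking is unchanged in 150, reversed in none and lost, as too close, in 4; this pair is part of that count.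

Given a further pair from this class, the difference at ωB97M-V/def2-TZVP can be put equal to the one at M06-2X/def2-TZVP, a rule that is off by 0.4 kcal/mol or less eight times out of ten; of the 154 ranked pairs the ranking survives in 150; in this class one reaction energy alone shifts no more than a difference changes: 0.2 kcal/mol against 0.2 kcal/mol in the median; the accuracy of either level is not what these counts test.

The rule, applied to this pair, misses by 0.1 kcal/mol, within the 0.4 kcal/mol allowed; the fluoro member stays the lower member, at M06-2X/def2-TZVP and at ωB97M-V/def2-TZVP.

How often such an estimate holds was counted on some computed cases of the class; for further cases it may hold less often.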